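Start with the four-membered ring of `O=[C:1]1[CH2:6][C@H:4](c2ccoc2)[O:8]1`, made of C1, C6, C4 and O8. C1 is the carbonyl carbon of a lactone: it bears the exocyclic oxygen and is tied to the ring oxygen O8 and to the methylene carbon C6. C4 stands on the other side of the ring, between C6 and O8, and it carries one hydrogen and a furan ring, attached through that ring's beta position. C4 is the one stereocentre in the molecule. The step as drawn is `O=[C:1]1[CH2:6][C@H:4](c2ccoc2)[O:8]1>>O=[C:1]=[CH2:6].c1cc([CH:4]=[O:8])co1`. As drawn, from left to right, this step is a [2+2] cycloreversion of a beta-lactone to a ketene and a carbonyl compound.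

Two ring bonds break, and they sit opposite each other in the ring: C6-C4 and O8-C1. That cuts the ring into two fragments of two heavy atoms each, C1 with C6 and C4 with O8. The two remaining ring bonds, C6-C1 and C4-O8, stay in place, and each rises to a double bond. C1 now has a double bond on each side, one to its carbonyl oxygen and one to C6, in `[CH2:6]=[C:1]=O`, and C6 keeps its two hydrogens as a methylene end. C4 is now the carbon of an aldehyde, `[O:8]=[CH:4]c1ccoc1`, double-bonded to O8 and still bearing its hydrogen and the furan ring. The stereocentre at C4 is gone. The furan ring passes through untouched: none of its atoms carries a label, and none of its bonds is among those that change.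

On geometries from B3LYP-D3(BJ)/def2-SVP throughout: electronic energies in the gas phase, with barriers from the reactant at its lowest located minimum. This step's barrier is 45.8 kcal/mol at B3LYP-D3(BJ)/def2-SVP and 52.9 kcal/mol at ωB97M-V/def2-TZVP: it moves by +7.1 kcal/mol. For that change the class's median is +5.4 kcal/mol over 161 steps computed alike; eight of ten lie between +3.5 kcal/mol and +7.9 kcal/mol; this step lies inside that span. The barrier at B3LYP-D3(BJ)/def2-SVP with the class's median added came within 2.5 kcal/mol of the barrier at ωB97M-V/def2-TZVP in eight of ten or more of these steps: allow for as much on a next step of the class. Held against this step: the sum, 51.2 kcal/mol, lies 1.7 kcal/mol from the barrier at ωB97M-V/def2-TZVP, 52.9 kcal/mol: inside the allowance.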